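Take the ring of atoms in which the bonds change, and take it from the drawing: `C/[N+:9]([O-:3])=[CH:7]/c1cccs1.C[C:4]#[CH:2]>>C[N:9]1[O:3][CH:2]=[C:4](C)[C@@H:7]1c1cccs1`. At the transition state five reacting atoms make up that ring: C7, N9, O3, C2 and C4. As drawn, from left to right, this step is a 1,3-dipolar cycloaddition of a nitrone to an alkyne. C7 holds the thiophene ring and N9 a methyl group; on the other partner C4 carries the methyl group and C2 a hydrogen. Reading the two sides, C7-C4 forms, O3-C2 forms, C2-C4 drops from a triple to a double bond, and C7-N9 drops to a single bond.

How high is the climb to the saddle point between these two ends? A sceptic asks something prior: what does the word barrier name here? Which kind of energy is meant, counted from where, at which level, in which medium? The level is ωB97M-V/def2-TZVP//B3LYP-D3(BJ)/def2-SVP in the gas phase, the energies are given in electronic energy and a barrier is counted from the complex of the two partners, unless something else is named. Under that convention the step has a barrier that comes to 23.6 kcal/mol above the complex of the two partners, in electronic energy at ωB97M-V/def2-TZVP//B3LYP-D3(BJ)/def2-SVP in the gas phase.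

What has to be added once the nuclei are allowed to vibrate? Zero-point energy is the vibrational energy that a molecule retains even in its vibrational ground state. With that term included, the step shows a barrier that comes to 24.2 kcal/mol above the complex of the two partners, in electronic energy with zero-point energy at ωB97M-V/def2-TZVP//B3LYP-D3(BJ)/def2-SVP in the gas phase. Next comes a barrier that comes to 22.9 kcal/mol above the complex of the two partners, in enthalpy at ωB97M-V/def2-TZVP//B3LYP-D3(BJ)/def2-SVP in the gas phase. The free energy brings a barrier that comes to 27.9 kcal/mol above the complex of the two partners, in free energy (harmonic, 1 atm) at ωB97M-V/def2-TZVP//B3LYP-D3(BJ)/def2-SVP in the gas phase. What of the low modes? Their second treatment yields a barrier that comes to 26.2 kcal/mol above the complex of the two partners, in free energy (low modes after Grimme, 1 atm) at ωB97M-V/def2-TZVP//B3LYP-D3(BJ)/def2-SVP in the gas phase. And what does the standard state do? The harmonic treatment now gives a barrier that comes to 27.9 kcal/mol above the complex of the two partners, in free energy (harmonic, 1 M) at ωB97M-V/def2-TZVP//B3LYP-D3(BJ)/def2-SVP in the gas phase. The treatment of the low modes now gives a barrier that comes to 26.2 kcal/mol above the complex of the two partners, in free energy (low modes after Grimme, 1 M) at ωB97M-V/def2-TZVP//B3LYP-D3(BJ)/def2-SVP in the gas phase.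

All of this rests on one choice of method. What happens when the structures stay put and only the level changes? One set of structures, the saddle point and the minima on both sides as optimised at B3LYP-D3(BJ)/def2-SVP, gives a barrier in electronic energy above the complex of the two partners in the gas phase of 21.1 kcal/mol at B3LYP-D3(BJ)/def2-SVP, 23.9 kcal/mol at M06-2X/6-311+G(d,p), 22.0 kcal/mol at PBE0-D3(BJ)/def2-TZVP, 26.3 kcal/mol at ωB97X-D/def2-TZVP and 23.6 kcal/mol at ωB97M-V/def2-TZVP. Set against the level of the geometry, one comparison runs as follows: in electronic energy in the gas phase, the change from B3LYP-D3(BJ)/def2-SVP to M06-2X/6-311+G(d,p)//B3LYP-D3(BJ)/def2-SVP raises the barrier, counted from the complex of the two partners, by 2.8 kcal/mol. For the second comparison, in electronic energy in the gas phase, the change from B3LYP-D3(BJ)/def2-SVP to PBE0-D3(BJ)/def2-TZVP//B3LYP-D3(BJ)/def2-SVP moves the barrier, counted from the complex of the two partners, by 0.9 kcal/mol: the two values count as about the same. For the third, in electronic energy in the gas phase, the change from B3LYP-D3(BJ)/def2-SVP to ωB97X-D/def2-TZVP//B3LYP-D3(BJ)/def2-SVP raises the barrier, counted from the complex of the two partners, by 5.2 kcal/mol.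

One question remains: what does a surrounding medium do to the electronic barrier? The calculation has four continuum treatments to ask. With the first, the barrier, counted from the complex of the two partners, rises by 2.4 kcal/mol on the way from the gas phase into a conductor-like polarizable continuum model of acetonitrile, at B3LYP-D3(BJ)/def2-SVP, in electronic energy. With the second model of that solvent, the barrier, counted from the complex of the two partners, rises by 2.4 kcal/mol on the way from the gas phase into the SMD (solvation model based on density) continuum model of acetonitrile, at B3LYP-D3(BJ)/def2-SVP, in electronic energy. For the other solvent, the barrier, counted from the complex of the two partners, rises by 1.3 kcal/mol on the way from the gas phase into a conductor-like polarizable continuum model of toluene, at B3LYP-D3(BJ)/def2-SVP, in electronic energy. With its second model, the barrier, counted from the complex of the two partners, rises by 1.4 kcal/mol on the way from the gas phase into the SMD (solvation model based on density) continuum model of toluene, at B3LYP-D3(BJ)/def2-SVP, in electronic energy.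

Where does the step lead, once the ring has closed? The path shows a -33.9 kcal/mol reaction energy between the minima at the two ends of the path, in electronic energy at B3LYP-D3(BJ)/def2-SVP in the gas phase. The step ends with a -37.7 kcal/mol reaction energy between the minima at the two ends of the path, in electronic energy at ωB97M-V/def2-TZVP//B3LYP-D3(BJ)/def2-SVP in the gas phase.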